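I start with the drawing. The reaction is `c1ccc([N+:2](=[CH2:6])[O-:1])cc1.COB(OC)[C:4]#[CH:9]>>COB(OC)[C:4]1=[CH:9][O:1][N:2](c2ccccc2)[CH2:6]1`. In `[CH2:6]=[N+:2]([O-:1])c1ccccc1` the nitrogen N2 carries a phenyl group, O1 and C6. In `[CH:9]#[C:4]B(OC)OC` the triple bond runs from C4 to C9. C4 carries the dimethoxyboryl group and C9 carries a hydrogen. The other member changes one thing: `[CH:9]#[C:4]OCC` has an ethoxy group on C4. I fix the bonds now. C6-C4 forms. O1-C9 forms. The ring of `COB(OC)[C:4]1=[CH:9][O:1][N:2](c2ccccc2)[CH2:6]1` holds five atoms: C4, C9, O1, N2 and C6. The varied group sits right on C4, an atom that gains a bond. Its neighbour C9 gains one too.

I turn to the forecast. The forecaster reasoned that the ethoxy oxygen would push density onto C9. That should make C9 the nucleophilic end of the alkyne. O1 would be the nucleophilic end of the dipole and C6 its electrophilic end. The forecaster concluded that ethoxy would force a polarity mismatch on this pairing. With the dimethoxyboryl group the sense should reverse. The forecaster argued that the empty orbital on boron would withdraw density from the triple bond and leave C9 electrophilic. O1 would then attack C9 and C6 would close onto C4. A narrowed orbital gap should speed the whole addition further. The forecaster expected the dimethoxyboryl member to have the lower barrier. It guessed a size for the gap as well.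

Here the level is ωB97M-V/def2-TZVP//B3LYP-D3(BJ)/def2-SVP in the gas phase, energies are told in electronic energy and a barrier is measured from the separated molecules, save where something else is named. On the direction of the effect: the blind forecast that the dimethoxyboryl member would have the lower barrier holds: the barrier in electronic energy above the separated molecules at ωB97M-V/def2-TZVP//B3LYP-D3(BJ)/def2-SVP in the gas phase for the ethoxy member, 11.0 kcal/mol, is higher than that for the dimethoxyboryl member, 6.3 kcal/mol. The blind forecast of 6.0 kcal/mol for the gap by which the dimethoxyboryl member would lie below the other, both barriers taken in electronic energy above the separated molecules at ωB97M-V/def2-TZVP//B3LYP-D3(BJ)/def2-SVP in the gas phase, came out 1.3 kcal/mol too large, which counts as a hit. Side by side, the barrier in electronic energy above the separated molecules at ωB97M-V/def2-TZVP//B3LYP-D3(BJ)/def2-SVP in the gas phase of the ethoxy member lies 4.7 kcal/mol above that of the dimethoxyboryl member.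

I go to the transition states, and I need my terms. By bond order is meant the Wiberg bond order in the IAO basis, by charge the IAO charge, at B3LYP-D3(BJ)/def2-SVP. The transition state is early in both members. The group sits on C4, so I take C6-C4 now. The share of its change in bond order that C6-C4 has made at the transition state of the dimethoxyboryl member, 29%, and that at the transition state of the ethoxy member, 32%, are about the same. Then O1-C9, at the other end of the triple bond. The share of its change in bond order that O1-C9 has made at the transition state of the ethoxy member, 22%, is smaller than that at the transition state of the dimethoxyboryl member, 33%. Within the dimethoxyboryl member, O1-C9 and C6-C4 are about equally far along at the transition state of the dimethoxyboryl member.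

Now the charges, beginning at the atom that bears the group. The charge on C4 at the transition state of the dimethoxyboryl member, -0.21 e, is more negative than that at the transition state of the ethoxy member, 0.11 e. At its neighbour, the charge on C9 at the transition state of the dimethoxyboryl member, -0.11 e, is more positive than that at the transition state of the ethoxy member, -0.28 e. Across from C9 sits the oxygen: the charge on O1 at the transition state of the ethoxy member, -0.44 e, is more negative than that at the transition state of the dimethoxyboryl member, -0.41 e.

Where does each member end? The reaction energy in electronic energy between the separate, relaxed molecules of the two sides at ωB97M-V/def2-TZVP//B3LYP-D3(BJ)/def2-SVP in the gas phase for the dimethoxyboryl member, -51.2 kcal/mol, is higher than that for the ethoxy member, -57.2 kcal/mol. I look at one more pair of barriers. The barrier in electronic energy above the separated molecules at B3LYP-D3(BJ)/def2-SVP in the gas phase for the dimethoxyboryl member, 1.6 kcal/mol, is lower than that for the ethoxy member, 5.9 kcal/mol.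

And the share of its change in bond order that O1-C9 has made: does it go with the barrier?

In this pair the lower barrier in electronic energy above the separated molecules at ωB97M-V/def2-TZVP//B3LYP-D3(BJ)/def2-SVP in the gas phase goes with the larger share of its change in bond order that O1-C9 has made at the transition state.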